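The bonds to be made and broken are read from the drawn reaction, `CC(=O)c1ccc([C:8]([N-:7][N+:6]#[C:2]C)=[O:1])cc1>>CC(=O)c1ccc(-[c:8]2[n:7][n:6][c:2](C)[o:1]2)cc1`. The step drawn here, read from left to right, is a ring closure of an N-acyl nitrile imine to a 1,3,4-oxadiazole.

C2-O1 is the one bond that forms, and the drawing marks no bond as broken outright. The reactant is a neutral open chain that carries two formal charges: N6 bears the positive one and N7 the negative one. C2 is joined to N6 by a triple bond and carries a methyl group. N7 is joined by a single bond to C8, a carbonyl carbon whose double bond goes to O1. C8 also bears a benzene ring, and that ring has an acetyl group at the para position. In the reactant, O1 is bonded to C8 alone, and C2 has two neighbours, the methyl carbon and N6. C2 and O1 stand at the two ends of the chain, and the new bond between them closes a five-membered ring of O1, C2, N6, N7 and C8. In the product, O1 has two neighbours, C2 and C8. C8-O1 drops to a single bond. N7-C8 rises to a double bond. C2-N6 is drawn triple in the reactant and double in the product. The product as drawn carries no formal charge on N6 or N7. C2 has three neighbours there: the methyl carbon, N6 and O1. C8 also has three: N7, O1 and a carbon of the benzene ring.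

One level serves throughout, B3LYP-D3(BJ)/def2-SVP, and the energies are electronic; the geometries are those optimised in the gas phase, and a solvent model enters by single-point energies on them; every barrier is taken from the reactant at its lowest located minimum. For this step a barrier of 7.1 kcal/mol in the gas phase stands beside one of 8.6 kcal/mol in a conductor-like polarizable continuum model of acetonitrile; that makes a shift of +1.5 kcal/mol. Taking the 134 counted steps of the class together, the barrier shifts by a median of +1.5 kcal/mol, in eight of ten steps by +0.6 kcal/mol to +1.9 kcal/mol; this step, itself counted, lies within that span. Should a further step of the class come up, the barrier in the gas phase plus 1.5 kcal/mol serves as the estimate of the one in the conductor-like model of acetonitrile; the margin that goes with the estimate is 0.9 kcal/mol, the farthest that the span runs from its median; the margin speaks of the shift alone and leaves open whether the continuum model is right; more than half of the median shift is margin here (0.9 kcal/mol of 1.5 kcal/mol): the direction carries to a further step, the size much less so. For the step at hand, 7.1 kcal/mol plus 1.5 kcal/mol gives 8.6 kcal/mol, the very value computed in the conductor-like model of acetonitrile, to the tenth; had nothing been added, 1.5 kcal/mol would lie between the two.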